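How high a hill stands between this ring radical and the double bond on its own side chain? Here is the step as drawn: `O=c1c(OC[CH:7]=[CH2:9])[c:3]n(c(CO)c1)-c1ccc(cc1)-c1ccccc1>>c1cc(ccc1-n1[c:3]2[C@@H:7]([CH2:9])COc2c(cc1CO)=O)-c1ccccc1`. The step is a closure of a five-membered ring by an aryl radical at an allyl group.

Look at the left side. C3 is the ring carbon with the unpaired electron. It is bonded to the ring nitrogen, which carries the biphenyl group, and to the ring carbon that carries the allyl ether oxygen. The hydroxymethyl group sits on the other ring carbon next to that nitrogen, and the ring also holds a carbonyl group. In the side chain, C7 is the inner alkene carbon and C9 the terminal methylene. One bond forms, C7-C3, and C9-C7 falls to a single bond. On the right, C9 is a methylene end outside the new ring, and it carries the unpaired electron.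

Two things I want to know about the transition state. How close have C3 and C7 come? How much has the alkene bond stretched? The saddle point shows C7-C3 at 2.36 Å in the transition state beside C9-C7 at 1.34 Å at the saddle point. Set beside these are a C9-C7 distance of 1.32 Å at the path's start and a C9-C7 distance of 1.48 Å at the path's end. The closed ring has C7-C3 of length 1.52 Å at the product end of the path.

What does the closure cost, and where does it finish? For the energies, barriers start from the starting minimum, in gas-phase electronic energy. Behind both energies and geometries stands the neural network potential OrbMol v2. The radical faces a 2.0 kcal/mol barrier. The balance of the step is a reaction energy of -33.0 kcal/mol, between the two end minima. A single initial conformer stands behind the barrier. The potential imitates ωB97M-V/def2-TZVPD.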